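The step to follow is `O=[N+]([O-])/[CH:1]=[CH:4]/[CH2:8][Si:2](F)(F)F>>O=[N+]([O-])[C@@H:1]([CH:4]=[CH2:8])[Si:2](F)(F)F`. On the left, C1 carries the nitro group and one hydrogen, and it is double-bonded to C4. C4 is joined to the methylene carbon C8, and C8 carries the silicon Si2, which bears three fluorines. On the right, the silicon and the nitro group share C1, and C8 is a terminal methylene end.

The step drawn here, read from left to right, is a 1,3-silyl shift of an allylsilane.

Which bonds have to change? Si2-C1 forms and Si2-C8 breaks. The drawing also moves the double bond: C8-C4 rises to a double bond and C4-C1 drops to a single bond. The silicon group thus travels from one end of the three-carbon chain to the other.

How long are the two silicon-carbon bonds at the saddle point? The ends of the path supply the reference, with an Si2-C8 distance of 1.86 Å at the reactant end of the path and an Si2-C1 distance of 1.88 Å at the product end of the path. The saddle point itself has Si2-C1 at 2.21 Å and Si2-C8 at 2.22 Å at the transition state.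

Bond orders come next: the charges are IAO charges and the bond orders are of Wiberg's kind, in the IAO basis, at B3LYP-D3(BJ)/def2-SVP. Which of the two silicon-carbon bonds has come further? The calculation finds a bond order of 0.30 for Si2-C1 at the transition state and a bond order of 0.31 for Si2-C8. Si2-C1 has made 37% of its change in bond order, and Si2-C8 has made 64% of its change in bond order. Si2-C8 is further along than Si2-C1 at the transition state.

What happens along the carbon chain? The saddle point has a bond order of 1.37 for C8-C4 at the transition state and a bond order of 1.21 for C4-C1.

Where between reactant and product does this structure lie? The two forming and breaking bonds have made 51% of their change in bond order on average. This is a central transition state, with a synchronicity of 0.73 at the transition state. Does an intermediate interrupt the way? The path runs in one stage.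

What do the charges do as the silicon changes carbons? At the carbon that gives up the silicon, the calculation places -0.58 e on C8 at the reactant end of the path beside -0.40 e on C8 at the transition state. At the carbon that receives it, there is -0.11 e on C1 at the reactant end of the path beside -0.28 e on C1 at the transition state. The silicon itself has 1.79 e on Si2 at the reactant end of the path beside 1.80 e on Si2 at the transition state.

How high is the climb? Here the level is ωB97M-V/def2-TZVP//B3LYP-D3(BJ)/def2-SVP in the gas phase, energies are told in electronic energy and a barrier is measured from the reactant at its lowest located minimum, save where something else is named. The computed result is a 45.6 kcal/mol barrier in electronic energy above the reactant at its lowest located minimum at ωB97M-V/def2-TZVP//B3LYP-D3(BJ)/def2-SVP in the gas phase.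

Where does the step end? The calculation arrives at a reaction energy of 6.9 kcal/mol in electronic energy between the reactant and the product, each at its lowest located minimum at ωB97M-V/def2-TZVP//B3LYP-D3(BJ)/def2-SVP in the gas phase.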